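`COC(=O)[c:6]1[n:7][n:9][n:3](-c2ccccc2Cl)[n:8]1`

Groups in the drawing, for later me: a methyl ester group on C6 and a chlorophenyl group on N3, with the chlorine on the ring carbon next to the one bonded to N3: `COC(=O)[c:6]1[n:7][n:9][n:3](-c2ccccc2Cl)[n:8]1>>COC(=O)[C:6]#[N+:8][N-:3]c1ccccc1Cl.[N:7]#[N:9]`. The step drawn here, read from left to right, is a loss of dinitrogen from a 2-substituted tetrazole to a nitrile imine.

The left side is one molecule, the tetrazole, a five-membered ring of one carbon and four nitrogens. C6 lies between N7 and N8, N3 lies between N9 and N8, and N7 is bonded to N9. C6 is the one ring carbon, and the carbonyl carbon of the ester group is bonded straight to it. N3 is the one ring nitrogen with a substituent; N7, N8 and N9 carry none.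

The right side is two molecules. One is dinitrogen, `[N:7]#[N:9]`, made up of N7 and N9. The other is the nitrile imine, `COC(=O)[C:6]#[N+:8][N-:3]c1ccccc1Cl`, an open chain with no five-membered ring left in it. Along that chain, the ester group is bonded to C6, C6 to N8, and N8 to N3, which carries the aryl group. N8 has a formal positive charge and N3 a formal negative charge.

Two bonds break: C6-N7 and N3-N9. No pair of atoms that was unbonded on the left is bonded on the right. What is new in the drawing is the bond type: C6-N8 is drawn as a triple bond in the nitrile imine, and N9-N7 is drawn as a triple bond in dinitrogen.

All energies are electronic energies in the gas phase; the geometries come from B3LYP-D3(BJ)/def2-SVP and stay the same at both levels; by reaction energy is meant the difference between the separate, relaxed molecules of the two sides. For this step the calculation gives a reaction energy of 13.8 kcal/mol at B3LYP-D3(BJ)/def2-SVP and of 7.2 kcal/mol at B3LYP-D3(BJ)/def2-TZVP: a shift of -6.6 kcal/mol. Within the class, over 274 counted steps, the same change of level shifts the reaction energy by -7.1 kcal/mol in the median, by -7.6 kcal/mol to -6.4 kcal/mol in eight of ten; this step, one of those counted, lies inside that span. For a further step in this class, the reaction energy at B3LYP-D3(BJ)/def2-TZVP is estimated as the one at B3LYP-D3(BJ)/def2-SVP less 7.1 kcal/mol, give or take 0.7 kcal/mol (how far the span above reaches from its median); it is the shift's spread that the margin measures: how near either level comes to the true value is another matter. Applied to this step, the rule turns 13.8 kcal/mol into 6.7 kcal/mol (less 7.1 kcal/mol); at B3LYP-D3(BJ)/def2-TZVP the calculation gives 7.2 kcal/mol, 0.5 kcal/mol away, inside the margin.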